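Which bonds have to be made and broken in `CC[N+:4](=[CH2:7])[O-:3].C/[N:6]=[CH:1]/CC(F)F>>CC[N:4]1[CH2:7][N:6](C)[C@@H:1](CC(F)F)[O:3]1`, and what does the calculation give for its barrier? The step drawn here, read from left to right, is a 1,3-dipolar cycloaddition of a nitrone to an imine. Two bonds have to be made, C7-N6 and O3-C1, and none is broken outright. C7-N4 drops to a single bond, and N6-C1 drops to a single bond. The nitrone `[CH2:7]=[N+:4]([O-:3])CC` has the methylene carbon C7, with its two hydrogens, doubly bonded to N4. N4 also bears an ethyl group and O3, and the drawing places a formal positive charge on N4 and a formal negative charge on O3. The imine `C/[N:6]=[CH:1]/CC(F)F` has N6 doubly bonded to C1. N6 bears a methyl group, and C1 bears a hydrogen and a difluoroethyl group. At the saddle point the reacting atoms form a ring of five atoms, and the arrangement is endo, the methyl group on N6 pointing to the side of the dipole's middle atom, N4. The product `CC[N:4]1[CH2:7][N:6](C)[C@@H:1](CC(F)F)[O:3]1` holds a new five-membered ring, carries no formal charges, and has a stereocentre at C1, which now bears O3, N6, a hydrogen and the difluoroethyl group. The two barriers told here count from the separated molecules; in this class two molecules meet at the saddle point; all at B3LYP-D3(BJ)/def2-SVP in the gas phase, the geometries and harmonic frequencies too. At absolute zero the vibrations still hold energy, the zero-point energy; its change up to the saddle point corrects the electronic barrier. +1.9 kcal/mol: that is the correction of this step, whose barrier is 2.8 kcal/mol in electronic energy and 4.7 kcal/mol with zero-point energy. Over 64 counted steps of the class: a median correction of +2.0 kcal/mol, +1.6 kcal/mol to +2.2 kcal/mol for four in five; this step's correction lies inside that range. With 2.0 kcal/mol added, the electronic barrier met the barrier with zero-point energy within 0.4 kcal/mol in at least four of five counted steps; the same serves for a further step of the class. For this step the sum is 4.8 kcal/mol, the computed barrier 4.7 kcal/mol: a gap of 0.1 kcal/mol, inside the margin.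

How often such an estimate holds was counted on some computed cases of the class; for further cases it may hold less often.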